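Notes on this step, for later use. Start at the reactant end of the path, with every bond still as drawn on the left: `Fc1ccc([NH2+:7][BH3-:9])cc1.FC[CH:4]=[O:1]>>Fc1ccc([NH:7][BH2:9])cc1.FC[CH2:4][OH:1]`.

The step drawn here, read from left to right, is a transfer of two hydrogens from an amine borane to a carbonyl group.

On the left, N7 is bonded to the aryl ring, to B9, to H7 and to one unnamed hydrogen, and it carries a formal plus charge. B9 holds H9 and two unnamed hydrogens and carries a formal minus charge. The ring has six carbons, with a fluorine opposite N7. In the other partner, C4 is double-bonded to O1 and also bears a fluoromethyl group and one unnamed hydrogen.

On the right, the former H7 sits on O1 and the former H9 sits on C4. So two bonds form, H7-O1 and H9-C4, and two break, H7-N7 and B9-H9. C4-O1 drops to a single bond, and the formal charges on N7 and B9 are gone. One unnamed hydrogen stays on N7 and two stay on B9. The ring and the fluoromethyl group look the same on both sides. Both moving hydrogens come off neighbouring atoms, N7 and B9, and land on neighbouring atoms, O1 and C4: H7 goes to the oxygen, H9 to the carbon.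

Two conventions to fix for these notes. By bond order is meant the Wiberg bond order in the IAO basis. Unless something else is named, barriers are counted from the complex of the two partners and given in electronic energy, in the gas phase, at B3LYP-D3(BJ)/def2-SVP.

Now look at H7 and H9 and the atoms on each side of them. 25% of the way along the stretch of the path in which the bonds change, the electronic energy at B3LYP-D3(BJ)/def2-SVP in the gas phase lies 5.8 kcal/mol above the complex of the two partners; H7-O1 measures 1.60 Å (bond order 0.13), H9-C4 measures 1.69 Å (0.18), H7-N7 measures 1.05 Å (0.75), B9-H9 measures 1.26 Å (0.76).

How high is the barrier of this step? The calculation gives a barrier of 7.1 kcal/mol at B3LYP-D3(BJ)/def2-SVP in the gas phase, in electronic energy, above the complex of the two partners. Beside it stands a barrier of 11.9 kcal/mol at ωB97M-V/def2-TZVP//B3LYP-D3(BJ)/def2-SVP in the gas phase, in electronic energy, above the complex of the two partners.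

Where on the stretch does that top lie? The transition state is reached at 39% of the stretch of the path in which the bonds change.

And how far have H7-O1, H9-C4, H7-N7 and B9-H9 moved there in bond order? The four forming and breaking bonds have made 34% of their change in bond order at the transition state, on average: by that measure (under 40% early, over 60% late) it is early; where it lies on the way, in per cent of the stretch, is another measure.

Do H7-O1 and H7-N7 run one after the other, or in one go? Along the path H7-O1 and H7-N7 change together. For H7 in detail, H7-O1 is half changed at 47% of the stretch of the path in which the bonds change, and H7-N7 is half changed at 47% of that stretch.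

What about the two bonds at H9? B9-H9 is half changed at 41% of that stretch, and H9-C4 is half changed at 42% of that stretch.

How do B9-H9 and H9-C4 stand against each other at the transition state? B9-H9 and H9-C4 are about equally far along at the transition state.

And H9-C4 against H7-O1? H9-C4 is further along than H7-O1 at the transition state.

The path runs in one stage.

Back to H7 and H9, now with O1 and C4 in view. 75% of the way along the stretch of the path in which the bonds change, the electronic energy at B3LYP-D3(BJ)/def2-SVP in the gas phase lies 11.5 kcal/mol below the complex of the two partners; H7-O1 measures 0.98 Å (bond order 0.76), H9-C4 measures 1.11 Å (0.85), H7-N7 measures 1.75 Å (0.11), B9-H9 measures 1.81 Å (0.09). The path goes on beyond the point at 75% of that stretch: the energy there is still 11.3 kcal/mol above the minimum at the product end of the path. The step as a whole comes out with a reaction energy of -22.8 kcal/mol at B3LYP-D3(BJ)/def2-SVP in the gas phase, in electronic energy, between the minima at the two ends of the path.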